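Start with what is drawn: `C[Si](C)(C)C[C@@H:9]1[CH:5]=[CH:4][S:1]1>>C[Si](C)(C)C/[CH:9]=[CH:5]/[CH:4]=[S:1]`. The reactant holds a four-membered ring with one sulfur atom in it. S1 is bonded to C4 and to C9, and C4 and C5 share the ring's double bond. C4 and C5 carry hydrogen alone. C9 carries one hydrogen and a trimethylsilylmethyl group, so the silicon stands one carbon away from the ring. S1 itself bears no group.

Now the right-hand side. The ring is gone, S1-C9 breaks, and S1 ends as a terminal atom. S1-C4 rises to a double bond. C5-C9 rises to a double bond. C4-C5 drops to a single bond. The step drawn here, read from left to right, is a four-electron ring opening of a 2H-thiete.

What is still open? How high does the path climb between these two structures? Does the word barrier name one number for this saddle point, or several? And where does the step end, measured against where it began? A barrier is a difference between two energies, so a sceptic asks for its terms before accepting any figure. Unless something else is named, barriers are counted from the reactant at its lowest located minimum and given in electronic energy, in the gas phase, at ωB97M-V/def2-TZVP//B3LYP-D3(BJ)/def2-SVP.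

On those terms the calculation arrives at a 19.5 kcal/mol barrier in electronic energy above the reactant at its lowest located minimum at ωB97M-V/def2-TZVP//B3LYP-D3(BJ)/def2-SVP in the gas phase.

How much of that figure hangs on the level? Across the levels on hand, one set of structures, the saddle point and the minima on both sides as optimised at B3LYP-D3(BJ)/def2-SVP, gives a barrier in electronic energy above the reactant at its lowest located minimum in the gas phase of 13.2 kcal/mol at B3LYP-D3(BJ)/def2-SVP, 18.2 kcal/mol at M06-2X/6-311+G(d,p), 18.6 kcal/mol at ωB97X-D/6-311+G(d,p) and 19.5 kcal/mol at ωB97M-V/def2-TZVP. Each entry can now be read against the level that produced the geometries. Going from B3LYP-D3(BJ)/def2-SVP to M06-2X/6-311+G(d,p)//B3LYP-D3(BJ)/def2-SVP, in electronic energy in the gas phase, raises the barrier, counted from the reactant at its lowest located minimum, by 5.0 kcal/mol. Likewise, going from B3LYP-D3(BJ)/def2-SVP to ωB97X-D/6-311+G(d,p)//B3LYP-D3(BJ)/def2-SVP, in electronic energy in the gas phase, raises the barrier, counted from the reactant at its lowest located minimum, by 5.4 kcal/mol.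

What about the medium? The barrier, counted from the reactant at its lowest located minimum, falls by 1.2 kcal/mol on the way from the gas phase into a conductor-like polarizable continuum model of acetonitrile, at B3LYP-D3(BJ)/def2-SVP, in electronic energy. Does a second model of that solvent tell the same tale? The barrier, counted from the reactant at its lowest located minimum, moves by 1.0 kcal/mol on the way from the gas phase into the SMD (solvation model based on density) continuum model of acetonitrile, at B3LYP-D3(BJ)/def2-SVP, in electronic energy: the two values count as about the same. And the other solvent? The barrier, counted from the reactant at its lowest located minimum, moves by 0.5 kcal/mol on the way from the gas phase into a conductor-like polarizable continuum model of toluene, at B3LYP-D3(BJ)/def2-SVP, in electronic energy: the two values count as about the same. Its second model remains to be asked. The barrier, counted from the reactant at its lowest located minimum, moves by 0.3 kcal/mol on the way from the gas phase into the SMD (solvation model based on density) continuum model of toluene, at B3LYP-D3(BJ)/def2-SVP, in electronic energy: the two values count as about the same.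

One question is left: where does the step lead? The calculation finds a reaction energy that comes to -11.9 kcal/mol in electronic energy between the minima at the two ends of the path at B3LYP-D3(BJ)/def2-SVP in the gas phase. The step shows a reaction energy that comes to -6.5 kcal/mol in electronic energy between the minima at the two ends of the path at ωB97M-V/def2-TZVP//B3LYP-D3(BJ)/def2-SVP in the gas phase.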